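Two bonds have to break in `C[C:7]1=[C:10](c2ccccc2)[C@:2]2(Cl)[C:3](=O)[O:11][C@H:4]1[CH:6]=[CH:9]2>>O=[C:3]=[O:11].C[c:7]1[cH:4][cH:6][cH:9][c:2](Cl)[c:10]1-c1ccccc1`: C2-C3 and C4-O11. C3 and O11 leave as `O=C=O`. The atoms C2, C10, C7, C4, C6 and C9 stay behind as the ring of `C[c:7]1[cH:4][cH:6][cH:9][c:2](Cl)[c:10]1-c1ccccc1`, with chlorine on C2 and the methyl group on C7.

What is changed in the second reaction? The group on C10 and nothing else: phenyl in the reaction above, trifluoromethyl in `C[C:7]1=[C:10](C(F)(F)F)[C@:2]2(Cl)[CH:9]=[CH:6][C@H:4]1[O:11][C:3]2=O`. C10 is bonded to C2, and C2 loses its bond to C3. The varied group sits next to a reacting atom, on a carbon that stands in neither breaking bond. Two questions are open. How high is the barrier in each member? And how do the two breaking bonds stand at each transition state?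

The barrier comes up for answer now. Energies are given in electronic energy at ωB97M-V/def2-TZVP//B3LYP-D3(BJ)/def2-SVP in the gas phase, unless something else is named, and a barrier is counted from the reactant at its lowest located minimum. In the calculation, going from the phenyl member to the trifluoromethyl member raises the barrier in electronic energy above the reactant at its lowest located minimum at ωB97M-V/def2-TZVP//B3LYP-D3(BJ)/def2-SVP in the gas phase by 2.3 kcal/mol, from 19.1 kcal/mol to 21.4 kcal/mol.

Then the transition states. C2-C3 is the breaking bond that touches the atom beside the varied group, and it is the one to ask about now. Bond orders are Wiberg bond orders in the IAO basis, at B3LYP-D3(BJ)/def2-SVP. How far has C2-C3 come in each member? The computed structures give this answer: the share of its change in bond order that C2-C3 has made at the transition state of the phenyl member, 30%, is smaller than that at the transition state of the trifluoromethyl member, 36%.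

C4 is joined to C7, and C7 to C10. What of C4-O11, and of the mean of the two breaking bonds? The two members are about the same in the mean share of their change in bond order that the two breaking bonds have made and the share of its change in bond order that C4-O11 has made, all at the transition state. Inside the phenyl member, C4-O11 is further along than C2-C3 at the transition state of the phenyl member.

How evenly do the two bonds change in each member? The synchronicity at the transition state of the phenyl member, 0.77, is smaller than that at the transition state of the trifluoromethyl member, 0.87.

Where does the step end? Each member gives carbon dioxide and a ring that carries its group. The reaction energy in electronic energy between the separate, relaxed molecules of the two sides at ωB97M-V/def2-TZVP//B3LYP-D3(BJ)/def2-SVP in the gas phase for the phenyl member, -45.2 kcal/mol, and that for the trifluoromethyl member, -45.0 kcal/mol, are about the same.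

One last question returns to the two barriers. The barrier in electronic energy above the reactant at its lowest located minimum at B3LYP-D3(BJ)/def2-SVP in the gas phase for the trifluoromethyl member, 16.4 kcal/mol, is higher than that for the phenyl member, 14.1 kcal/mol.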